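Let us begin with what is drawn on the board. On the left stands `C1CC1[N+:2](=[CH2:7])[O-:1]`. A cyclopropyl ring sits on N2, O1 hangs from N2 with the formal negative charge, and C7 is a methylene end joined to N2 by a double bond, with the formal positive charge on N2. On the right stands `Fc1ccc([C:4]#[CH:9])cc1`. There the fluorophenyl ring sits on C4, C9 carries one hydrogen, and a triple bond joins C4 and C9. We have a three-atom unit, O1, N2 and C7, with two open ends, and a two-atom unit whose two ends differ.

Two ends can meet two ends in two ways, and we draw both. In `C1CC1[N+:2](=[CH2:7])[O-:1].Fc1ccc([C:4]#[CH:9])cc1>>Fc1ccc([C:4]2=[CH:9][O:1][N:2](C3CC3)[CH2:7]2)cc1` C7 goes to the substituted carbon: C7-C4 forms and O1-C9 forms. We call this the substituted carbon at carbon path. In `C1CC1[N+:2](=[CH2:7])[O-:1].Fc1ccc([C:4]#[CH:9])cc1>>Fc1ccc([C:4]2=[CH:9][CH2:7][N:2](C3CC3)[O:1]2)cc1` O1 goes to the substituted carbon: O1-C4 forms and C7-C9 forms. We call this the substituted carbon at oxygen path. Each product holds a five-membered ring. The C7-N2 bond drops to a single bond and the C4-C9 triple bond to a double bond in both. The two rings differ in what stands beside O1: C9 with its hydrogen on one path, C4 with its fluorophenyl ring on the other.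

What would one expect from the structures alone? The forecaster reasoned that O1 would be the electron-rich end of the dipole. It reasoned that C4 would best accept charge, with the aryl ring stabilising the positive character there. The forecaster thought that O1-C4 would therefore form more readily than O1-C9 and that C7 would pair with C9. Then the forecaster argued that the aryl ring would have trouble passing C7 and the nitrogen with its cyclopropyl group, and that the bare oxygen end would tolerate it. The forecaster expected that the path forming O1-C4 would have the lower barrier. The forecaster judged that an unsubstituted C7 and a mildly polarised alkyne would keep the gap real but not large.

Unless something else is named, barriers are counted from the separated molecules and given in electronic energy, in the gas phase, at ωB97M-V/def2-TZVP//B3LYP-D3(BJ)/def2-SVP. On the direction of the split, the blind forecast that the substituted carbon at oxygen path would have the lower barrier holds: the barrier in electronic energy above the separated molecules at ωB97M-V/def2-TZVP//B3LYP-D3(BJ)/def2-SVP in the gas phase on the substituted carbon at oxygen path, 12.8 kcal/mol, is lower than that on the substituted carbon at carbon path, 15.1 kcal/mol. The blind forecast of 2.0 kcal/mol for the gap by which the substituted carbon at oxygen path would lie below the other, both barriers taken in electronic energy above the separated molecules at ωB97M-V/def2-TZVP//B3LYP-D3(BJ)/def2-SVP in the gas phase, came out 0.3 kcal/mol too small, which counts as a hit.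

Now we walk along each path to its saddle point and ask how far the new bonds have come. By bond order is meant the Wiberg bond order in the IAO basis, by charge the IAO charge, at B3LYP-D3(BJ)/def2-SVP. The reacting atoms form a ring of five atoms at each transition state, and we start with the pair C7 and C4. The optimised structure has 2.21 Å for C7-C4 and 2.04 Å for O1-C9 at the transition state of the substituted carbon at carbon path. In terms of progress, at the transition state of the substituted carbon at carbon path, C7-C4 and O1-C9 are about equally far along. Now the pair C7 and C9 on the other side of the fork. The rival saddle point carries 2.09 Å for C7-C9 and 2.29 Å for O1-C4 at the transition state of the substituted carbon at oxygen path. C7-C9 is further along than O1-C4 at the transition state of the substituted carbon at oxygen path. The transition state is early in both paths.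

With both saddle points on the board, we can write down the comparison. The substituted carbon at oxygen path is favoured over the substituted carbon at carbon path, of the paths computed. In numbers, the barrier in electronic energy above the separated molecules at ωB97M-V/def2-TZVP//B3LYP-D3(BJ)/def2-SVP in the gas phase of the substituted carbon at oxygen path lies 2.3 kcal/mol below that of the substituted carbon at carbon path.

Where do the two transition states differ? We take the atoms one at a time, beginning with the methylene end. For that atom, the charge on C7 at the transition state of the substituted carbon at carbon path, -0.18 e, and that at the transition state of the substituted carbon at oxygen path, -0.18 e, are about the same. Then the oxygen end: the charge on O1 at the transition state of the substituted carbon at carbon path, -0.42 e, is more positive than that at the transition state of the substituted carbon at oxygen path, -0.46 e.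

Now the two products. On the product side, the reaction energy in electronic energy between the separate, relaxed molecules of the two sides at ωB97M-V/def2-TZVP//B3LYP-D3(BJ)/def2-SVP in the gas phase on the substituted carbon at carbon path, -50.3 kcal/mol, is higher than that on the substituted carbon at oxygen path, -52.4 kcal/mol.

One further pair of barriers belongs on the board. The barrier in electronic energy above the separated molecules at B3LYP-D3(BJ)/def2-SVP in the gas phase on the substituted carbon at oxygen path, 7.3 kcal/mol, is lower than that on the substituted carbon at carbon path, 10.6 kcal/mol.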